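In `[CH:5]#[N+:4][NH-:6].COC[C:3]1=[CH:9]CCC1>>COC[C@:3]12CCC[C@H:9]1[CH:5]=[N:4][NH:6]2`, the reacting carbon C3 carries a methoxymethyl group and belongs to a five-membered ring, and its ring neighbour C9 carries one hydrogen. The double bond C9-C3 joins these two atoms. In the three-atom partner `[CH:5]#[N+:4][NH-:6]`, C5 carries one hydrogen, N4 carries the positive formal charge and no hydrogen, and N6 carries the negative formal charge and one hydrogen. The step drawn here, read from left to right, is a 1,3-dipolar cycloaddition of a nitrile imine to an alkene. Two bonds form: C5-C9 and N6-C3. The carbon end of the three-atom partner meets the ring carbon with the hydrogen, and the nitrogen end meets the ring carbon with the methoxymethyl group. C9-C3 drops to a single bond. C5-N4 is drawn triple on the left and double on the right. In the product `COC[C@:3]12CCC[C@H:9]1[CH:5]=[N:4][NH:6]2`, the atoms C5, N4, N6, C3 and C9 make up a new five-membered ring, fused to the carbocycle along C3-C9.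

The saddle point and the minima on both sides were optimised at B3LYP-D3(BJ)/def2-SVP in the gas phase, and at that saddle point the reacting atoms form a ring of five atoms. Every other level is a single point on those geometries. How high does the saddle point lie at the geometry's own level? How far does that number differ at each of the five other levels? Unless something else is named, an energy here is an electronic energy at B3LYP-D3(BJ)/def2-SVP in the gas phase and a barrier is counted from the separated molecules.

The shifts come before the barriers. The opening single point keeps the family name of the geometry's own level. In electronic energy in the gas phase, the change from B3LYP-D3(BJ)/def2-SVP to B3LYP/6-31G(d)//B3LYP-D3(BJ)/def2-SVP raises the barrier, counted from the separated molecules, by 6.6 kcal/mol. A different functional name comes next. In electronic energy in the gas phase, the change from B3LYP-D3(BJ)/def2-SVP to PBE0-D3(BJ)/def2-TZVP//B3LYP-D3(BJ)/def2-SVP raises the barrier, counted from the separated molecules, by 2.2 kcal/mol. Another name stands behind it. In electronic energy in the gas phase, the change from B3LYP-D3(BJ)/def2-SVP to ωB97M-V/def2-TZVP//B3LYP-D3(BJ)/def2-SVP raises the barrier, counted from the separated molecules, by 3.8 kcal/mol. The remaining two levels share a name and differ in basis set. For the opening member of that pair, in electronic energy in the gas phase, the change from B3LYP-D3(BJ)/def2-SVP to ωB97X-D/6-311+G(d,p)//B3LYP-D3(BJ)/def2-SVP raises the barrier, counted from the separated molecules, by 3.3 kcal/mol. For its partner, in electronic energy in the gas phase, the change from B3LYP-D3(BJ)/def2-SVP to ωB97X-D/def2-TZVP//B3LYP-D3(BJ)/def2-SVP raises the barrier, counted from the separated molecules, by 5.6 kcal/mol.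

The barriers themselves take the same order, behind the geometry's own level. With the saddle point and the minima on both sides kept as optimised at B3LYP-D3(BJ)/def2-SVP, the barrier in electronic energy above the separated molecules in the gas phase comes to 3.9 kcal/mol at B3LYP-D3(BJ)/def2-SVP, 10.5 kcal/mol at B3LYP/6-31G(d), 6.1 kcal/mol at PBE0-D3(BJ)/def2-TZVP, 7.7 kcal/mol at ωB97M-V/def2-TZVP, 7.2 kcal/mol at ωB97X-D/6-311+G(d,p) and 9.5 kcal/mol at ωB97X-D/def2-TZVP.

What remains is the energy between the two sides of the step, in the same order of levels. The geometry's own level opens with a reaction energy that comes to -66.3 kcal/mol between the separate, relaxed molecules of the two sides, in electronic energy at B3LYP-D3(BJ)/def2-SVP in the gas phase. The single point of the same family name has a reaction energy that comes to -60.4 kcal/mol between the separate, relaxed molecules of the two sides, in electronic energy at B3LYP/6-31G(d)//B3LYP-D3(BJ)/def2-SVP in the gas phase. The next entry is a reaction energy that comes to -69.6 kcal/mol between the separate, relaxed molecules of the two sides, in electronic energy at PBE0-D3(BJ)/def2-TZVP//B3LYP-D3(BJ)/def2-SVP in the gas phase. Behind it stands a reaction energy that comes to -71.2 kcal/mol between the separate, relaxed molecules of the two sides, in electronic energy at ωB97M-V/def2-TZVP//B3LYP-D3(BJ)/def2-SVP in the gas phase. The pair with the shared name closes the series, starting with a reaction energy that comes to -71.2 kcal/mol between the separate, relaxed molecules of the two sides, in electronic energy at ωB97X-D/6-311+G(d,p)//B3LYP-D3(BJ)/def2-SVP in the gas phase. Its partner has a reaction energy that comes to -68.1 kcal/mol between the separate, relaxed molecules of the two sides, in electronic energy at ωB97X-D/def2-TZVP//B3LYP-D3(BJ)/def2-SVP in the gas phase.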